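Six atoms make up the ring in which the bonds change at the saddle point of `C/[CH:2]=[CH:8]/[CH:5]=[CH2:1].Fc1cccc([CH:7]=[O:4])c1>>C[C@H:2]1[CH:8]=[CH:5][CH2:1][C@H:7](c2cccc(F)c2)[O:4]1`: C1, C5, C8 and C2 from the chain, C7 and O4 from the carbonyl group. As drawn, from left to right, this step is a hetero-Diels-Alder reaction of a diene with a heterodienophile. What has to be known before any energy means anything? The bookkeeping comes from the drawing. C1-C7 forms, and C2-O4 forms. C5-C8 rises to a double bond. C1-C5 drops to a single bond, C8-C2 drops to a single bond, and C7-O4 drops to a single bond. The methyl group stays on C2 and the fluorophenyl ring stays on C7.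

A careful reader next asks where the structures came from. The saddle point and the minima on both sides were optimised at B3LYP-D3(BJ)/def2-SVP in gas phase; each other level named here is a single point on those geometries. A barrier belongs to a level. Two questions are open. What does a change of level do to the barrier of this step? And what is the barrier at each level? For all that comes next, the level is B3LYP-D3(BJ)/def2-SVP in the gas phase, the energies are given in electronic energy and a barrier is counted from the separated molecules, unless something else is named. This step's numbers are for its exo transition state, which lies above the endo one.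

What does the dispersion term contribute at this saddle point? At B3LYP-D3(BJ)/def2-SVP, in electronic energy, the D3(BJ) dispersion term lowers the barrier, counted from the separated molecules, by 8.8 kcal/mol. What does a different level altogether do? With B3LYP-D3(BJ)/def2-SVP as the reference, M06-2X/6-31G(d)//B3LYP-D3(BJ)/def2-SVP gives a barrier, counted from the separated molecules, that is 1.7 kcal/mol higher, in electronic energy in the gas phase. The next test changes the basis set alone. With B3LYP-D3(BJ)/def2-SVP as the reference, M06-2X/def2-TZVP//B3LYP-D3(BJ)/def2-SVP gives a barrier, counted from the separated molecules, that is 4.7 kcal/mol higher, in electronic energy in the gas phase. Then comes a different functional on the original basis set. With B3LYP-D3(BJ)/def2-SVP as the reference, PBE0-D3(BJ)/def2-SVP//B3LYP-D3(BJ)/def2-SVP gives a barrier, counted from the separated molecules, that is 2.1 kcal/mol lower, in electronic energy in the gas phase. One level remains to be checked. With B3LYP-D3(BJ)/def2-SVP as the reference, ωB97X-D/def2-TZVP//B3LYP-D3(BJ)/def2-SVP gives a barrier, counted from the separated molecules, that is 6.5 kcal/mol higher, in electronic energy in the gas phase.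

Shifts are differences, and a reader also needs the values they connect. What does each level give for the barrier itself? On the geometries optimised at B3LYP-D3(BJ)/def2-SVP, the saddle point's and those of the minima on both sides, the barrier in electronic energy above the separated molecules in the gas phase comes to 18.9 kcal/mol at B3LYP-D3(BJ)/def2-SVP, 27.7 kcal/mol at B3LYP/def2-SVP, 20.6 kcal/mol at M06-2X/6-31G(d), 23.6 kcal/mol at M06-2X/def2-TZVP, 16.8 kcal/mol at PBE0-D3(BJ)/def2-SVP and 25.4 kcal/mol at ωB97X-D/def2-TZVP.

What of the two ends of the path, the separate molecules on the left and `C[C@H]1C=CC[C@H](c2cccc(F)c2)O1` on the right? Taken in the same order of levels, the first value is a reaction energy that comes to -22.4 kcal/mol between the separate, relaxed molecules of the two sides, in electronic energy at B3LYP-D3(BJ)/def2-SVP in the gas phase. Next stands a reaction energy that comes to -15.0 kcal/mol between the separate, relaxed molecules of the two sides, in electronic energy at B3LYP/def2-SVP//B3LYP-D3(BJ)/def2-SVP in the gas phase. Then comes a reaction energy that comes to -29.6 kcal/mol between the separate, relaxed molecules of the two sides, in electronic energy at M06-2X/6-31G(d)//B3LYP-D3(BJ)/def2-SVP in the gas phase. The basis-set change brings a reaction energy that comes to -24.7 kcal/mol between the separate, relaxed molecules of the two sides, in electronic energy at M06-2X/def2-TZVP//B3LYP-D3(BJ)/def2-SVP in the gas phase. The fifth entry is a reaction energy that comes to -31.0 kcal/mol between the separate, relaxed molecules of the two sides, in electronic energy at PBE0-D3(BJ)/def2-SVP//B3LYP-D3(BJ)/def2-SVP in the gas phase. The calculation closes with a reaction energy that comes to -22.8 kcal/mol between the separate, relaxed molecules of the two sides, in electronic energy at ωB97X-D/def2-TZVP//B3LYP-D3(BJ)/def2-SVP in the gas phase.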